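`C/[C:3](O)=[C:7](/C)[CH:2](C)[OH:9]`

Let me start with the ring. Four atoms carry the whole change: C3, C7, C2 and O9, and at the saddle point they form a ring of four atoms. I write the step out to see it: `C/[C:3](O)=[C:7](/C)[CH:2](C)[OH:9]>>C[C:3](O)([OH:9])/[C:7](C)=[CH:2]/C`.

I read the reactant, `C/[C:3](O)=[C:7](/C)[CH:2](C)[OH:9]`. O9 is a hydroxyl oxygen on C2. C2 is joined to C7. C7 is double-bonded to C3, and C3 already carries a hydroxyl group of its own and a methyl group. Good. Now the product, `C[C:3](O)([OH:9])/[C:7](C)=[CH:2]/C`. O9 sits on C3. So the hydroxyl group has moved across the three-carbon chain, from one end to the other.

I go through the bonds one by one. C3-O9 forms. C2-O9 breaks. C3-C7 drops to a single bond. C2-C7 rises to a double bond. That is the full list. C3 ends with two hydroxyl groups on it, and the double bond now lies between C7 and C2.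

The saddle point and the minima on both sides of it were optimised at B3LYP-D3(BJ)/def2-SVP. The two other levels are single points on those structures. That leaves me with questions. How high is the barrier for this hydroxyl shift? What does each of the other levels do to that number?

I need a convention before any energy: what follows is electronic energy at B3LYP-D3(BJ)/def2-SVP in the gas phase wherever nothing else is named, with each barrier counted from the minimum at the reactant end of the path.

I take the shifts before the barriers. For the M06-2X level, going from B3LYP-D3(BJ)/def2-SVP to M06-2X/def2-TZVP//B3LYP-D3(BJ)/def2-SVP, in electronic energy in the gas phase, raises the barrier, counted from the minimum at the reactant end of the path, by 4.3 kcal/mol. Next level. For the ωB97M-V level, going from B3LYP-D3(BJ)/def2-SVP to ωB97M-V/def2-TZVP//B3LYP-D3(BJ)/def2-SVP, in electronic energy in the gas phase, moves the barrier, counted from the minimum at the reactant end of the path, by 0.2 kcal/mol, which counts as about the same.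

Now the barriers themselves, in the same order of levels. At the geometry's own level the calculation finds a barrier in electronic energy above the minimum at the reactant end of the path at B3LYP-D3(BJ)/def2-SVP in the gas phase that comes to 58.8 kcal/mol. The second entry is a barrier in electronic energy above the minimum at the reactant end of the path at M06-2X/def2-TZVP//B3LYP-D3(BJ)/def2-SVP in the gas phase that comes to 63.1 kcal/mol. The third entry is a barrier in electronic energy above the minimum at the reactant end of the path at ωB97M-V/def2-TZVP//B3LYP-D3(BJ)/def2-SVP in the gas phase that comes to 58.6 kcal/mol.

What about the energy from end to end of the path? I keep the order again. The step comes with a -6.0 kcal/mol reaction energy in electronic energy between the minima at the two ends of the path at B3LYP-D3(BJ)/def2-SVP in the gas phase. Then I have a -6.3 kcal/mol reaction energy in electronic energy between the minima at the two ends of the path at M06-2X/def2-TZVP//B3LYP-D3(BJ)/def2-SVP in the gas phase. The remaining value is a -6.3 kcal/mol reaction energy in electronic energy between the minima at the two ends of the path at ωB97M-V/def2-TZVP//B3LYP-D3(BJ)/def2-SVP in the gas phase.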